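`F[C:8]1=[CH:6][CH2:5][C:2](=[O:3])[CH2:9]1>>[O+:3]#[C-:2].F[C:8]([CH:6]=[CH2:5])=[CH2:9]`

`Cl[C:8]1=[CH:6][CH2:5][C:2](=[O:3])[CH2:9]1>>[O+:3]#[C-:2].Cl[C:8]([CH:6]=[CH2:5])=[CH2:9]`

One class holds both reactions shown: taken from left to right as drawn, either one is a cheletropic loss of carbon monoxide from a cyclic ketone to a diene.

The single change between the two structures is the halogen on C8: fluorine in the fluoro member, chlorine in the chloro member. The left-hand side of each reaction holds one molecule, a five-membered cyclic ketone with a double bond in the ring. The right-hand side holds two molecules: carbon monoxide, made up of C2 and O3, and an open-chain diene with the carbon chain C5, C6, C8, C9. C5-C2 and C9-C2 break. C5-C6 rises to a double bond, and so does C8-C9, while C6-C8 drops to a single bond; C2-O3, drawn double on the left-hand side, is drawn triple on the right-hand side. The halogen stands on an atom shared by two of these changing bonds. On the left-hand side, C8 is a ring carbon next to C9, one atom removed from C2; on the right-hand side, C8 is an inner carbon of the diene, next to the methylene end C9.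

Lower means further towards the negative; at 1.0 kcal/mol or less apart, two reaction energies are too close to call; neither the kind of energy nor the medium changes: each number is an electronic reaction energy in the gas phase; one definition serves both members: right-hand side less left-hand side, taken between the separate, relaxed molecules of the two sides; the four numbers rest on the structures optimised at B3LYP-D3(BJ)/def2-SVP.

Taken at B3LYP-D3(BJ)/def2-SVP, the reaction energy is 26.3 kcal/mol in the fluoro member's case and 28.3 kcal/mol in the chloro member's; the fluoro member's reaction energy is the lower of the two, by 2.0 kcal/mol.

The reaction energies at ωB97M-V/def2-TZVP are 21.9 kcal/mol (the fluoro member) and 24.0 kcal/mol (the chloro member); the difference comes to 2.1 kcal/mol, and the lower value belongs to the fluoro member.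

The difference, the chloro member's reaction energy less the fluoro member's, is itself a reaction energy: that of a formal exchange, the chloro member's reaction run forwards and the fluoro member's run backwards.

On going from B3LYP-D3(BJ)/def2-SVP to ωB97M-V/def2-TZVP the reaction energy of the fluoro member shifts by -4.4 kcal/mol, the one of the chloro member by -4.3 kcal/mol; the difference between the two changes by 0.1 kcal/mol, from +2.0 kcal/mol to +2.1 kcal/mol.

For 320 pairs from 264 reactions of the class, by size, reaction energies shift by 4.5 kcal/mol in the median and differences change by 0.5 kcal/mol; eight in ten differences change by no more than 1.1 kcal/mol; for the 192 pairs that can be ranked at B3LYP-D3(BJ)/def2-SVP, the ranking at ωB97M-V/def2-TZVP is the same in 148, reversed in none and too close to call in 44; this pair was itself counted.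

In the case of one more pair from this class, the difference at ωB97M-V/def2-TZVP can be put equal to the one at B3LYP-D3(BJ)/def2-SVP, a rule that is off by 1.1 kcal/mol or less eight times out of ten; the lower member stays the lower in 148 of 192 pairs that can be ranked; single reaction energies are shifted at least twice as much, 4.5 kcal/mol against 0.5 kcal/mol in the median; the 1.1 kcal/mol reflects how the differences scatter, not how accurate either level is.

In this pair the difference changes by 0.1 kcal/mol, within the rule's 1.1 kcal/mol; the ranking is the same both times: the fluoro member lies lower at B3LYP-D3(BJ)/def2-SVP and at ωB97M-V/def2-TZVP.

How often such an estimate holds was counted on some computed cases of the class; for further cases it may hold less often.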